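What barrier and what transition state belong to the step `C[S@+:8]([CH2-:2])[CH2:7][CH:9](CC#N)CC#N>>C[S:8][CH3:2].N#CC[C:9](CC#N)=[CH2:7]`?

The forecaster pictured the ylide carbon C2 taking H9 from C9 as a proton. The step drawn here, read from left to right, is an alpha',beta elimination of a free sulfonium ylide over five centres, the ylide carbon taking the beta hydrogen, giving an alkene and a sulfide. As drawn, C2 carries the formal negative charge and S8 the formal positive charge, C7 links S8 to C9, and C9 bears H9 and two cyanomethyl groups. H9-C2 forms, H9-C9 breaks and C7-S8 breaks, while C9-C7 rises to a double bond. The reacting atoms C2, S8, C7, C9 and H9 form a ring of five atoms.

The forecaster judged C2 to be a very strong base. It reasoned that a neutral sulfide and a neutral alkene should be much more stable than the zwitterionic reactant. It concluded that the step should be strongly exothermic. The forecaster expected an early transition state from that driving force. H9 should then stand only part of the way from C9 to C2. C7-S8 should be stretched yet should stay close to a bonding distance. The forecaster inferred a value for the barrier from the strength of the base and the size of the driving force.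

The height of the climb is the opening question for the calculation. Unless something else is named, an energy here is an electronic energy at ωB97M-V/def2-TZVP on geometries from B3LYP-D3(BJ)/def2-SVP in the gas phase and a barrier is counted from the reactant at its lowest located minimum. With the saddle point and the minima on both sides kept as optimised at B3LYP-D3(BJ)/def2-SVP, the barrier in electronic energy above the reactant at its lowest located minimum in the gas phase comes to 6.1 kcal/mol at B3LYP-D3(BJ)/def2-SVP, 7.9 kcal/mol at B3LYP/6-31G(d), 10.7 kcal/mol at B3LYP-D3(BJ)/def2-TZVP, 11.3 kcal/mol at ωB97X-D/6-311+G(d,p) and 15.4 kcal/mol at ωB97M-V/def2-TZVP. The blind forecast of 16.0 kcal/mol for the barrier in electronic energy above the reactant at its lowest located minimum at ωB97M-V/def2-TZVP//B3LYP-D3(BJ)/def2-SVP in the gas phase was 0.6 kcal/mol too high, which counts as a hit. For the step as a whole, the calculation gives a -26.7 kcal/mol reaction energy at ωB97M-V/def2-TZVP//B3LYP-D3(BJ)/def2-SVP in the gas phase, in electronic energy, between the separate, relaxed molecules of the two sides. The barrier, counted from the reactant at its lowest located minimum, rises by 2.1 kcal/mol on the way from the gas phase into a conductor-like polarizable continuum model of acetonitrile, at B3LYP-D3(BJ)/def2-SVP, in electronic energy. The barrier, counted from the reactant at its lowest located minimum, rises by 1.1 kcal/mol on the way from the gas phase into a conductor-like polarizable continuum model of toluene, at B3LYP-D3(BJ)/def2-SVP, in electronic energy.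

The next question is how the geometry looks at the saddle point. Begin with the bond that joins C9 to the migrating hydrogen. The optimised reactant has an H9-C9 distance of 1.12 Å at the reactant end of the path. The saddle point has an H9-C9 distance of 1.25 Å at the transition state. The forecast of 1.32 Å for H9-C9 was 0.07 Å too long, which counts as a hit. Now take the bond that releases the sulfide. The computed structure of the reactant has a C7-S8 distance of 1.99 Å at the reactant end of the path. At the saddle point there stands a C7-S8 distance of 2.31 Å at the transition state. The forecast of 2.25 Å for C7-S8 was 0.06 Å too short, which counts as a hit. The new partner of the hydrogen is C2, with an H9-C2 distance of 1.62 Å, set against an H9-C2 distance of 1.10 Å at the product end of the path.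

Bond orders and charges give a second view of the same saddle point. By bond order is meant the Wiberg bond order in the IAO basis, by charge the IAO charge, at B3LYP-D3(BJ)/def2-SVP. The three drawn bonds appear as H9-C2 with a bond order of 0.32 at the transition state, H9-C9 with a bond order of 0.61 and C7-S8 with a bond order of 0.46. The two bonds around them appear as C9-C7 with a bond order of 1.23 and C2-S8 with a bond order of 1.25. The bond order of C7-S8 at the transition state, 0.46, is smaller than that of H9-C9, 0.61. Sulfur is the atom to read among the charges, with 0.70 e on S8 at the reactant end of the path, beside 0.49 e on S8 at the transition state. The ylide carbon has -0.77 e on C2 at the reactant end of the path, beside -0.63 e on C2 at the transition state.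

The remaining question is how far each bond has come on its way, and whether the bonds move as one. H9-C2 has covered 30% of the way to its product bond order. H9-C9 has covered 30% of the way to its product bond order. C7-S8 has covered 32% of the way to its product bond order. The three forming and breaking bonds have made 30% of their change in bond order on average. The calculation also yields a synchronicity of 0.97 at the transition state. H9-C2, H9-C9 and C7-S8 are about equally far along at the transition state. Along the path the bonds change in one stage. On the position of the saddle point, the blind forecast that the transition state would be early holds: the saddle point is early.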